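What sits on the reacting atoms, and what sits next to them? Read it off the drawing: `CCC(=O)[C:6]1=[C:8](Cl)[CH2:3][N:9]=[N:5][CH2:1]1>>CCC(=O)[C:6]([C:8](Cl)=[CH2:3])=[CH2:1].[N:9]#[N:5]`. As drawn, from left to right, this step is a retro-Diels-Alder loss of dinitrogen from a 3,6-dihydropyridazine to a diene.

Look at the left side, a single molecule. You have a six-membered ring of C1, C6, C8, C3, N9 and N5. C3 and C1 are both methylene carbons, and each is bonded to one nitrogen of the ring: C3 to N9, C1 to N5. Next to C3 stands C8, which carries a chlorine atom. Next to C1 stands C6, which carries a propanoyl group, a ketone whose carbonyl carbon is bonded directly to C6. The ring has two double bonds, one between C6 and C8, the other between N9 and N5.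

What stands on the right? Two molecules: dinitrogen, made of N9 and N5, and an open-chain diene with C1 and C3 as its two methylene ends. Which bonds are gone? C3-N9 and C1-N5 break. Which are new? No bond joins two atoms that were apart on the left. Instead, C3-C8 and C6-C1 each rise to a double bond, N5-N9 rises to a triple bond, and C8-C6 drops to a single bond.

The energies are electronic, in the gas phase; both levels are run on one set of geometries, from B3LYP-D3(BJ)/def2-SVP; reaction energies are differences between the separate, relaxed molecules of the two sides. For this step the calculation gives a reaction energy of -27.3 kcal/mol at B3LYP-D3(BJ)/def2-SVP and of -34.5 kcal/mol at ωB97M-V/def2-TZVP; the shift is -7.2 kcal/mol. In this class, with 345 steps counted, shifts run from -6.5 kcal/mol to -3.4 kcal/mol in eight cases of ten, with a median of -5.0 kcal/mol; this step is among those counted and lies under that span. On a further step of the class, take 5.0 kcal/mol off its reaction energy at B3LYP-D3(BJ)/def2-SVP to estimate the one at ωB97M-V/def2-TZVP; 1.6 kcal/mol is the margin (how far that span reaches from its median); the margin is on the shift between the two levels alone, not on how accurate either level is. On this step: -27.3 kcal/mol less 5.0 kcal/mol gives -32.3 kcal/mol; the calculation at ωB97M-V/def2-TZVP has -34.5 kcal/mol, 2.2 kcal/mol away, outside the margin.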